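For `[CH:1]#[C:3][CH2:8][CH2:4][OH:6]` to fragment into `[CH2:1]=[C:3]=[CH2:8]` and `[CH2:4]=[O:6]`, one bond has to be made and two have to be given up. C1-H6 forms, O6-H6 breaks, and C4-C8 breaks. The remaining heavy-atom bonds adjust around these changes: O6-C4 rises to a double bond, C8-C3 rises to a double bond, and the triple bond C3-C1 drops to a double bond. With its labels the step is written `[OH:6][CH2:4][CH2:8][C:3]#[CH:1]>>[CH2:1]=[C:3]=[CH2:8].[O:6]=[CH2:4]`.

The hydroxyl hydrogen H6 travels from O6 to the terminal alkyne carbon C1, and the chain between them parts at C4-C8. At the saddle point the reacting atoms form a ring of six atoms, namely C1, H6, O6, C4, C8 and C3. The saddle point and the minima on both sides of it were optimised at B3LYP-D3(BJ)/def2-SVP; every other level discussed below is a single point on those structures.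

Two questions remain open for a reader who meets a barrier for this fragmentation in a paper. How far does the number depend on the level that stands behind it? And what part does the dispersion term play in it? A convention is needed before any energy is quoted: what follows is electronic energy at B3LYP-D3(BJ)/def2-SVP in the gas phase wherever nothing else is named, with each barrier counted from the minimum at the reactant end of the path.

The shifts are taken up ahead of the barriers. As for the dispersion correction, at B3LYP-D3(BJ)/def2-SVP, in electronic energy, the D3(BJ) dispersion term moves the barrier, counted from the minimum at the reactant end of the path, by 0.9 kcal/mol, which counts as about the same. For the other level in the comparison, in electronic energy in the gas phase, the change from B3LYP-D3(BJ)/def2-SVP to ωB97M-V/def2-TZVP//B3LYP-D3(BJ)/def2-SVP raises the barrier, counted from the minimum at the reactant end of the path, by 7.1 kcal/mol.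

The barriers themselves can then be set side by side: keeping the structures of the saddle point and of the minima on both sides as B3LYP-D3(BJ)/def2-SVP gave them, the barrier in electronic energy above the minimum at the reactant end of the path in the gas phase is 39.5 kcal/mol at B3LYP-D3(BJ)/def2-SVP, 40.4 kcal/mol at B3LYP/def2-SVP and 46.6 kcal/mol at ωB97M-V/def2-TZVP.

The energy of reaction is treated separately, in the same order of levels. At the geometry's own level the calculation gives a reaction energy of 11.8 kcal/mol in electronic energy between the minima at the two ends of the path at B3LYP-D3(BJ)/def2-SVP in the gas phase. Leaving out the dispersion term yields a reaction energy of 11.2 kcal/mol in electronic energy between the minima at the two ends of the path at B3LYP/def2-SVP//B3LYP-D3(BJ)/def2-SVP in the gas phase. The third entry for this fragmentation is a reaction energy of 15.6 kcal/mol in electronic energy between the minima at the two ends of the path at ωB97M-V/def2-TZVP//B3LYP-D3(BJ)/def2-SVP in the gas phase.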